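The forecaster pictured this step as a migration of the vinyl group along the chain. In the reactant `[H]/[N:2]=[N:7]/[N:8](C)[CH:4](C)[CH:3]=C` the vinyl carbon C3 is bonded to C4, a carbon that also bears a methyl group and the methylated nitrogen N8. N8 is bonded to N7, and N7 is drawn with a double bond to the terminal nitrogen N2, which carries a hydrogen. In the product `C=[CH:3][N:7]([NH-:2])/[N+:8](C)=[CH:4]/C` the vinyl carbon sits on N7. The bond C4-C3 breaks and the bond C3-N7 forms. The bond C4-N8 rises to a double bond and the bond N7-N2 drops to a single bond. The drawn product carries a positive formal charge on N8 and a negative formal charge on N2. The atoms C3, C4, N8 and N7 close a ring of four at the transition state.

The forecaster reasoned that C4 would be left short of electrons as the vinyl group departs. It reasoned that the lone pair of N8 would then come to the aid of C4, and that the electrons of the double bond between the two other nitrogens would be pushed onto N2. A product with separated charges and no solvent around it should, in the forecaster's view, lie high above the neutral reactant. The forecaster inferred that the transition state should therefore come late on the path, with the charge separation already developed. The forecaster pictured C3 as bridging the two ends of its journey and partly bonded to both. The new bond to nitrogen was expected to be still long, and the old bond to carbon was expected to be considerably stretched. On the energy, the forecaster argued that the two methyl groups would help and that the vinyl group could spread some electron density while in transit. The forecaster thought that none of this would remove the cost of breaking a bond between two carbons and of making charges in vacuum. A high barrier was therefore expected.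

The geometry comes next. The migrating carbon starts with C4-C3 at 1.51 Å at the reactant end of the path. At the saddle point the calculation gives 1.50 Å for C3-N7 and 2.20 Å for C4-C3 at the transition state. The new bond ends with C3-N7 at 1.39 Å at the product end of the path. How much bonding stands behind these distances is a question of bond orders, and here by bond order is meant the Wiberg bond order in the IAO basis, by charge the IAO charge. The calculation gives a bond order of 0.85 for C3-N7 at the transition state and a bond order of 0.35 for C4-C3. For the two bonds that only change their order it gives a bond order of 1.01 for C4-N8 and a bond order of 1.55 for N7-N2. Counted as progress, C3-N7 has made 77% of its change in bond order, and C4-C3 has made 66% of its change in bond order. For the pair, the two forming and breaking bonds have made 71% of their change in bond order on average, and the calculation gives a synchronicity of 0.93 at the transition state.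

The charges show where the electrons sit while C3 is in transit. For the carbon that is left, the calculation gives a charge of 0.01 e on C4 at the reactant end of the path and a charge of -0.27 e on C4 at the transition state. At the transition state, then, the calculation goes against the forecaster's guess that C4 would be left short of electrons. For the nitrogen that receives the vinyl group, it gives a charge of -0.05 e on N7 at the reactant end of the path and a charge of 0.26 e on N7 at the transition state. For the migrating carbon itself, it gives a charge of -0.12 e on C3 at the reactant end of the path and a charge of -0.07 e on C3 at the transition state.

What remains is the energy. For all that follows, the level is B3LYP-D3(BJ)/def2-SVP in the gas phase and the energies are given in electronic energy, unless something else is named; a barrier is counted from the minimum at the reactant end of the path. For the product with its two formal charges the calculation gives a reaction energy of 62.2 kcal/mol in electronic energy between the minima at the two ends of the path at B3LYP-D3(BJ)/def2-SVP in the gas phase. For the passage through the four-membered ring it gives a barrier of 74.5 kcal/mol in electronic energy above the minimum at the reactant end of the path at B3LYP-D3(BJ)/def2-SVP in the gas phase.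

The verdicts can now be taken item by item. On the position of the transition state along the path: the blind forecast that the transition state would be late holds: this is a late transition state. On the forming bond: the blind forecast of 2.05 Å for C3-N7 at the transition state came out 0.55 Å too long. On the breaking bond: the forecast of 2.15 Å for C4-C3 came out 0.05 Å too short, which counts as a hit. On the barrier: the blind forecast of 48.0 kcal/mol for the barrier in electronic energy above the minimum at the reactant end of the path at B3LYP-D3(BJ)/def2-SVP in the gas phase came out 26.5 kcal/mol too low. On the same geometries the more reliable ωB97M-V/def2-TZVP gives this step a barrier of 82.4 kcal/mol. ωB97M-V/def2-TZVP also gives this step a reaction energy of +70.8 kcal/mol, though there it is not clearly the better level.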